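The forecaster could see the two drawn structures, the list of bonds that change, the method and the medium; it could see no energy, no geometry and no bond order. The reactant is `[H]/[N:2]=[CH:1]/[CH:4]([C:5]#N)[OH:6]` and the product is `N#[C:5][CH:1]([NH2:2])[CH:4]=[O:6]`. In the reactant C4 carries the hydroxyl group O6-H6 and the cyano carbon C5, and its neighbour C1 is the carbon of the imine, doubly bonded to N2. In the product the cyano group stands on C1, N2 is an amine nitrogen that bears the former H6, and C4 is the carbon of an aldehyde. The drawn structures fix what has to happen. C1-C5 forms and N2-H6 forms. C4-C5 breaks and O6-H6 breaks. In the drawing, C4-O6 rises to a double bond and C1-N2 drops to a single bond. All of this belongs to one molecule without formal charges.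

From these structures the forecaster reasoned that a cyano shift between neighbouring carbons and a proton transfer from oxygen to nitrogen would have to share one neutral transition state. It reasoned that the cyano carbon should be a poor bridging atom, so that such a shift would be costly. The forecaster thought that the growing carbonyl on C4 would push the cyano group out, and that the growing amine would make C1 more willing to accept it. It expected the demand of doing both at once to keep the barrier high all the same. For C4-C5 the forecaster pictured a bond stretched at the saddle point but still present, since the migrating carbon should sit between its two partners with both partial bonds long. The proton was expected roughly midway between O6 and N2. With every bond thought to be partly made or partly unmade, the forecaster judged that the transition state would be central.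

The optimised saddle point has the reacting atoms in a ring of six atoms and shows a single imaginary frequency of 403i cm-1. The migrating group is taken up here, starting from a C4-C5 distance of 1.48 Å at the reactant end of the path. At the saddle point the calculation finds a C4-C5 distance of 1.80 Å at the transition state, and the forecast of 2.05 Å for C4-C5 came out 0.25 Å too long. The partner bond of the shift shows a C1-C5 distance of 2.12 Å.

The proton is the next question. The hydroxyl bond starts with an O6-H6 distance of 0.98 Å at the reactant end of the path. The computed structure has an O6-H6 distance of 2.00 Å at the transition state beside an N2-H6 distance of 1.04 Å. On the proton's position, the forecast of 1.20 Å for O6-H6 came out 0.80 Å too short.

How the motion at the saddle point is shared among the bonds can be read from the imaginary mode: C4-C5 makes up 57% of the stretching of the four forming and breaking bonds in the imaginary mode, and O6-H6 makes up 33% of the stretching of the four forming and breaking bonds in the imaginary mode.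

The height of the saddle point needs a convention: energies are given in electronic energy at M06-2X/def2-TZVP//B3LYP-D3(BJ)/def2-SVP in the gas phase, unless something else is named, and a barrier is counted from the minimum at the reactant end of the path. The climb comes out as a 38.5 kcal/mol barrier in electronic energy above the minimum at the reactant end of the path at M06-2X/def2-TZVP//B3LYP-D3(BJ)/def2-SVP in the gas phase. The blind forecast of 38.0 kcal/mol for the barrier in electronic energy above the minimum at the reactant end of the path at M06-2X/def2-TZVP//B3LYP-D3(BJ)/def2-SVP in the gas phase came out 0.5 kcal/mol too low, which counts as a hit. For the whole step the calculation yields a reaction energy in electronic energy between the minima at the two ends of the path at M06-2X/def2-TZVP//B3LYP-D3(BJ)/def2-SVP in the gas phase that comes to -3.5 kcal/mol.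

What remains is how far each bond has come when the top is reached. For this, the charges are IAO charges and the bond orders are of Wiberg's kind, in the IAO basis, at B3LYP-D3(BJ)/def2-SVP. On the side of the proton, O6-H6 has made 92% of its change in bond order at the transition state, and N2-H6 has made 88% of its change in bond order. On the side of the cyano group, C4-C5 has made 47% of its change in bond order, and C1-C5 has made 24% of its change in bond order. As to the sequence, along the path O6-H6 changes before C4-C5, and along the path C1-C5 lags behind C4-C5. Over all four bonds, the four forming and breaking bonds have made 63% of their change in bond order on average at the transition state. Regarding the place of the saddle point on the path, the blind forecast that the transition state would be central does not hold: the saddle point is late.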